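From `C/[CH:2]=[N:9]\[C@H:3](O)[N:7](C)O>>C[C@@H:2](/[N:9]=[CH:3]/O)[N:7](C)O`, the bond to be made is N7-C2 and the bond to be broken is C3-N7. This step is classed by the bonds that change in it: a carbon-nitrogen bond forms, a carbon-nitrogen bond breaks, a carbon-nitrogen single bond becomes a double bond and a carbon-nitrogen double bond becomes a single bond; the other members are steps that start from one molecule, taken from a public data set and computed anew, that share this pattern. Of a structure only the changing bonds, and which of them have an atom in common, decide on membership; 10 non-hydrogen atoms is the largest member's size.

What is the reactant? It is one open-chain molecule. C2 carries a methyl group and a hydrogen and is double-bonded to N9. N9 is singly bonded to C3. C3 carries a hydrogen, a hydroxyl group and N7, and it is the stereocentre drawn in this molecule. N7 carries a methyl group and a hydroxyl group.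

What happens along the chain? N7 passes from C3 to C2, taking its methyl and hydroxyl groups with it. In the same step, C2-N9 drops to a single bond and C3-N9 rises to a double bond.

What shape do the reacting atoms take on the way? At the saddle point, C2, N9, C3 and N7 form a ring of four atoms.

What is new in the product? C2 now bears a methyl group, a hydrogen, N7 and N9, and it is the drawn stereocentre. C3 now bears a hydrogen and a hydroxyl group beside its double bond to N9.

Counted from the minimum at the reactant end of the path: electronic energies, gas phase, geometries from B3LYP-D3(BJ)/def2-SVP throughout.

Between B3LYP-D3(BJ)/def2-SVP and ωB97M-V/def2-TZVP this step's barrier moves by -0.1 kcal/mol: from 48.9 kcal/mol to 48.8 kcal/mol. Its class, 116 steps computed alike, has a median of -1.3 kcal/mol for that change, with eight of ten from -3.4 kcal/mol to +0.4 kcal/mol: this step lies inside that span. The class moves by -1.3 kcal/mol in the median, by less than its allowance; on a single step the median may help or not; for a next step computed alike expect the barrier at ωB97M-V/def2-TZVP within 2.1 kcal/mol of its barrier at B3LYP-D3(BJ)/def2-SVP plus the class's median: of the steps counted, eight of ten or more bear that out. This step itself: 48.9 kcal/mol at B3LYP-D3(BJ)/def2-SVP against 48.8 kcal/mol at ωB97M-V/def2-TZVP, 0.1 kcal/mol apart; with the median added 47.6 kcal/mol, 1.2 kcal/mol apart: within the allowance; for this one step adding the median widens the miss. The 116 steps counted include this step.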